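The bonds to be made in `CC(=O)[CH:7]=[N+:4]=[N-:6].c1cc(C[C:9]#[CH:3])co1>>CC(=O)[C@@H:7]1[N:4]=[N:6][C:9](Cc2ccoc2)=[CH:3]1` are C7-C3 and N6-C9. The step drawn here, read from left to right, is a 1,3-dipolar cycloaddition of a diazo compound to an alkyne. The left side holds two molecules. The first, `CC(=O)[CH:7]=[N+:4]=[N-:6]`, is a diazo ketone: C7 is the diazo carbon and carries an acetyl group and one hydrogen, N4 bears a formal positive charge, and the terminal nitrogen N6 bears a formal negative charge. The second, `[CH:3]#[C:9]Cc1ccoc1`, is a terminal alkyne: C3 carries a hydrogen, and C9 carries a methylene group that links it to a furan ring, at a ring carbon that is not bonded to the ring oxygen. The right side holds one molecule, `CC(=O)[C@H:7]1[CH:3]=[C:9](Cc2ccoc2)[N:6]=[N:4]1`, whose five-membered ring consists of C7, N4, N6, C9 and C3 and has no formal charges. The new bond C7-C3 joins the diazo carbon to the hydrogen-bearing alkyne carbon, and the new bond N6-C9 joins the terminal nitrogen to the alkyne carbon with the methylene substituent. No bond is lost outright as drawn. C7-N4 drops to a single bond, and C3-C9, a triple bond on the left, is a double bond on the right. In the ring, C3 stands between the acetyl-bearing C7 and the methylene-bearing C9. C7 is the ring's one saturated carbon, a stereocentre drawn with one configuration. The geometries, the harmonic frequencies and the energies all come from one level, B3LYP-D3(BJ)/def2-SVP in the gas phase; each reaction energy is the difference between the separate, relaxed molecules of the two sides: what the product side has, less what the reactant side has; the class is one in which two molecules become one; free energies are for ideal gases at 298.15 K, each species at 1 atm. The electronic reaction energy of this step, -48.6 kcal/mol, becomes -31.4 kcal/mol in free energy: the correction amounts to +17.2 kcal/mol. By itself the entropy term is +14.1 kcal/mol: of two molecules' translation and rotation only one molecule's is left in the product; the remaining +3.1 kcal/mol of the correction comes from zero-point energy and thermal enthalpy. Over all 22,021 computed steps in which two molecules become one, whatever their class, none larger than 28 non-hydrogen atoms, the middle one of the corrections is +18.1 kcal/mol; four in five stay between +16.1 kcal/mol and +19.7 kcal/mol; a step of an unknown class can go by this: add 18.1 kcal/mol to its electronic reaction energy, give or take 2.0 kcal/mol. That count is mostly of cycloadditions, though, and a whole class of any kind can lie outside its margin, often at about 15 kcal/mol. Counting this class alone, 479 steps give a median correction of +17.6 kcal/mol, four in five between +15.8 kcal/mol and +19.3 kcal/mol; this step's own correction lies inside that range. For a further step of the class: add 17.6 kcal/mol to its electronic reaction energy to obtain the one in free energy; margin 1.8 kcal/mol, as far as that range reaches from the median; the margins told here describe the correction's spread, not the reaction energy's accuracy. For this step the coarser estimate is -30.5 kcal/mol, the computed value -31.4 kcal/mol: 0.9 kcal/mol away, inside the coarser rule's margin of 2.0 kcal/mol. The class's rule on this step: -48.6 kcal/mol plus 17.6 kcal/mol gives -31.0 kcal/mol, 0.4 kcal/mol from the computed -31.4 kcal/mol, inside the class's margin of 1.8 kcal/mol; on this step the class's rule is the closer of the two.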